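`C=CC(=O)[CH:5]([CH:4]=C)[NH2:8]`

Which groups sit at the reacting atoms? C5 bears H5, the amino nitrogen N8, the vinyl carbon C4 and a carbonyl carbon that carries a second vinyl group: `C=CC(=O)[CH:5]([CH:4]=C)[NH2:8]>>C=CC(=O)[C-:5]=[NH2+:8].C=[CH2:4]`.

This step is classed by the bonds that change in it: a carbon-hydrogen bond forms, a carbon-carbon bond breaks, a carbon-hydrogen bond breaks and a carbon-nitrogen single bond becomes a double bond; the other members are steps that start from one molecule, taken from two public data sets and computed anew, that share this pattern. The class takes in which changing bonds share an atom and leaves out all else in a structure; in size the members go up to 10 non-hydrogen atoms.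

What is the starting molecule? The reactant `C=CC(=O)[CH:5]([NH2:8])[CH:4]=C` is an open-chain ketone. Its carbonyl carbon joins a vinyl group on one side and the saturated carbon C5 on the other. C5 has four different neighbours. C4 is the inner carbon of its vinyl group, with one hydrogen of its own and a double bond to a methylene end. N8 bears two hydrogens.

Which bonds change? H5 moves from C5 to C4: C5-H5 breaks and C4-H5 forms. C5-C4 breaks in the same step, and the vinyl group departs with H5 as ethylene, `C=C`. C5-N8 rises to a double bond.

Which atoms make up the ring at the saddle point? H5, C4 and C5 form a ring of three atoms there, and N8 lies outside it.

What is new in the other product? In `C=CC(=O)[C-:5]=[NH2+:8]`, C5 has two neighbours, N8 and the carbonyl carbon, and is drawn with a formal negative charge. N8 is drawn with a formal positive charge.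

One level throughout, B3LYP-D3(BJ)/def2-SVP, gas phase, geometries and harmonic frequencies included; in this class one molecule passes through the saddle point; each barrier is taken from the minimum at the reactant end of the path. A barrier with zero-point energy is the electronic barrier plus the change in the energy that vibrations retain at absolute zero. This step has an electronic barrier of 68.5 kcal/mol; with zero-point energy it stands at 64.1 kcal/mol: a correction of -4.4 kcal/mol. Among 89 steps of this class the correction runs from -5.6 kcal/mol to -4.2 kcal/mol in four cases of five, with -5.0 kcal/mol as its median; the step told here lies inside that range. With only the electronic barrier of a further step in hand: take off 5.0 kcal/mol, keep 0.8 kcal/mol as margin; at least four of five counted steps lay inside. Here: 68.5 kcal/mol less 5.0 kcal/mol leaves 63.5 kcal/mol, against 64.1 kcal/mol computed: 0.6 kcal/mol apart, inside the margin.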